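How does the step `C/[N:2]=[C:5](\C)[O:1][c:4]1ccc(Br)cc1>>C[N:2]([C:5](C)=[O:1])[c:4]1ccc(Br)cc1` run, and how high is its barrier?

Let us start with the drawing and leave the energies for later. On the left, C5 carries a methyl group, a double bond to N2 and a single bond to O1. N2 carries a methyl group of its own. O1 links C5 to C4, and C4 is a carbon of a benzene ring with a bromine at the position opposite. On the right, C4 sits on N2, and N2 holds both the methyl group and C5, while O1 is a carbonyl oxygen on C5. So the C4-N2 bond forms and the C4-O1 bond breaks, O1-C5 rises to a double bond and C5-N2 drops to a single bond.

The step drawn here, read from left to right, is a Chapman rearrangement.

What could one foresee from these structures alone? The forecaster reasoned that the lone pair of N2 would attack C4. It expected a cyclic transition state with C4 between the incoming N2 and the departing O1. The forecaster reasoned that this cyclic arrangement and the weak nucleophilicity of an imine nitrogen would push the barrier up. The bromine was expected to lower it slightly. The forecaster reasoned that the ring could accept the incoming lone pair before O1 had left. It expected the addition of N2 to C4 to run ahead of the cleavage of C4-O1. No intermediate was expected, and the path should have a single stage. The transition state should be central, with both bonds partial.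

Now we can turn to the calculation. The level is B3LYP-D3(BJ)/def2-SVP in the gas phase and the energies are given in electronic energy, unless something else is named; a barrier is counted from the minimum at the reactant end of the path. The bond orders are of Wiberg's kind, in the IAO basis and the charges are IAO charges.

Keep your eye on C4 and its two neighbours, N2 and O1: at 26% of the stretch of the path in which the bonds change the electronic energy at B3LYP-D3(BJ)/def2-SVP in the gas phase is 33.2 kcal/mol above the minimum at the reactant end of the path, with C4-N2 at 1.98 Å (bond order 0.25), C4-O1 at 1.53 Å (0.81).

Where does the transition state lie? The transition state lies at 44% of the stretch of the path in which the bonds change. The blind forecast that the transition state would be central holds: the two forming and breaking bonds have made 45% of their change in bond order at the transition state, on average: by that measure (under 40% early, over 60% late) it is central; where it lies on the way, in per cent of the stretch, is another measure.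

How high is the barrier? The calculation gives a barrier of 40.3 kcal/mol in electronic energy above the minimum at the reactant end of the path at ωB97M-V/def2-TZVP//B3LYP-D3(BJ)/def2-SVP in the gas phase. Beside it stands a barrier of 40.1 kcal/mol in electronic energy above the minimum at the reactant end of the path at B3LYP-D3(BJ)/def2-SVP in the gas phase. The blind forecast of 38.0 kcal/mol for the barrier in electronic energy above the minimum at the reactant end of the path at B3LYP-D3(BJ)/def2-SVP in the gas phase was 2.1 kcal/mol too low.

Turning to the sequence, the blind forecast that C4-N2 would change before C4-O1 along the path stays open: the calculation does not settle it. The forecast that the path would run in one stage holds: the path has a single stage.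

Now look once more at C4-N2 and C4-O1: at 99% of the stretch of the path in which the bonds change the electronic energy at B3LYP-D3(BJ)/def2-SVP in the gas phase is 3.0 kcal/mol below the minimum at the reactant end of the path, with C4-N2 at 1.46 Å (bond order 0.96), C4-O1 at 2.31 Å (0.03).

The point at 99% of that stretch is not the path's end: its energy stands 15.9 kcal/mol above the minimum at the product end of the path. The step as a whole has a reaction energy of -18.9 kcal/mol in electronic energy between the minima at the two ends of the path at B3LYP-D3(BJ)/def2-SVP in the gas phase.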